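The bonds to be made and broken are named by the labels of the drawn reaction, `C#[C:3][C:6](C)=O.[H]/N=[CH:9]\N>>[H]/N=[C:9](\N)[C:6](C)=O.C#[CH:3]`. Sorted by what happens to the bonds, this step stands with steps that start from two molecules, from a public data set, recomputed at one level, in which likewise a carbon-carbon bond forms, a carbon-hydrogen bond forms, a carbon-carbon bond breaks and a carbon-hydrogen bond breaks. Membership goes by the changing bonds and by which of them share an atom, not by what else the molecules bear; the largest member has 10 non-hydrogen atoms. C3-H9 and C6-C9 form; C9-H9 and C6-C3 break. One molecule, `C#[C:3][C:6](C)=O`, is a ketone with an alkyne on its carbonyl carbon. In it, C6 bears the carbonyl oxygen and a methyl group and is joined to C3. C3 is the inner carbon of a terminal alkyne, triple-bonded to an end carbon that carries one hydrogen. The partner, `[H]/N=[CH:9]\N`, is formamidine. Its C9 bears H9, an imine nitrogen with a hydrogen of its own, and an amino group. At the saddle point, C3, C6, C9 and H9 form a ring of four atoms. New in the product `[H]/N=[C:9](\N)[C:6](C)=O` is the C6-C9 bond: C9 bears the carbonyl carbon C6 in place of H9, beside its two nitrogens, and C6 keeps an acetyl arrangement with C9 in place of C3. New in the product `C#[CH:3]`, acetylene, is the C3-H9 bond, with the former H9 on C3 in place of C6. One level throughout, B3LYP-D3(BJ)/def2-SVP, gas phase, geometries and harmonic frequencies included; in this class two molecules meet at the saddle point; each barrier is taken from the separated molecules. Vibrations keep half a quantum each even at absolute zero: the zero-point energy; its change on the way to the saddle point goes into the barrier. -2.5 kcal/mol: that is the correction of this step, whose barrier is 73.7 kcal/mol in electronic energy and 71.2 kcal/mol with zero-point energy. Among 85 steps of this class the correction runs from -2.5 kcal/mol to -0.6 kcal/mol in four cases of five, with -1.5 kcal/mol as its median; the step told here lies at the lower end of that range. For a further step of the class: its electronic barrier less 1.5 kcal/mol, margin 1.0 kcal/mol: enough in at least four of five counted steps. Here: 72.2 kcal/mol with the median correction, 71.2 kcal/mol by the calculation: 1.0 kcal/mol apart, inside the margin.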